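One bond has to be made and one has to be broken in `C[N+:4](C)([O-:7])[CH2:1]/[CH:9]=[CH:2]/c1ccc(Br)cc1>>C[N:4](C)[O:7][C@H:2](c1ccc(Br)cc1)[CH:9]=[CH2:1]`: C2-O7 forms and C1-N4 breaks. As drawn, from left to right, this step is a [2,3]-Meisenheimer rearrangement of an allylic amine oxide.

What stands on the left? You have an amine oxide, a single molecule in which N4 bears a formal plus charge and O7 a formal minus charge. N4 also bears two methyl groups and the methylene carbon C1, the start of the allylic chain. Walk along that chain and you reach C9, then C2, with a trans double bond between those two. C2 bears a para-bromophenyl group.

And on the right? Again you have a single molecule, this time a neutral hydroxylamine ether with both formal charges gone. Look at where the oxygen now stands: O7 is attached at C2, the opposite end of the allylic chain from the carbon that N4 held on the left.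

What becomes of the double bond? C2-C9 drops to a single bond, and C9-C1 rises to a double bond. C1 is now a terminal methylene carbon, with no bond to a heteroatom. C2 is drawn as a stereocentre with one definite configuration, and the left side has no stereocentre.

Both reaction energies are differences between the reactant and the product, each at its lowest located minimum, product side less reactant side; geometries, harmonic frequencies and energies are all computed at B3LYP-D3(BJ)/def2-SVP in the gas phase; the class is one in which one molecule becomes another; for the free energies every species is an ideal gas at 1 atm and 298.15 K; the entropy term is minus the temperature times the change of entropy, product side less reactant side, a plus sign for entropy lost. This step's reaction energy: -11.4 kcal/mol in electronic energy, -13.2 kcal/mol in free energy; the correction is -1.8 kcal/mol. -1.2 kcal/mol is the entropy term by itself: with the count of molecules unchanged, translation carries over and rotation nearly so; the rest of the correction, -0.6 kcal/mol, is zero-point energy and thermal enthalpy. Over 17,607 computed steps of every class in which one molecule becomes another (up to 26 non-hydrogen atoms), the middle one of the corrections is +0.1 kcal/mol; four in five stay between -1.6 kcal/mol and +3.1 kcal/mol; without a class to go by, the rule by the count of molecules gives the estimate: the electronic reaction energy itself, with a margin of 3.0 kcal/mol. -1.8 kcal/mol is the median correction of 91 counted steps of this one class; four in five of them lie from -2.5 kcal/mol to -1.0 kcal/mol; this step's own correction lies inside that range. To estimate the reaction energy in free energy of a further step of this class, take 1.8 kcal/mol off its electronic reaction energy and allow a margin of 0.8 kcal/mol (that range's widest reach from the median: at least four in five of the counted corrections are inside that margin); both margins are on the correction between the two kinds of energy, neither on the level's own error. On this step the rule by the count of molecules adds nothing: -11.4 kcal/mol against -13.2 kcal/mol computed, 1.8 kcal/mol apart, inside the count's margin of 3.0 kcal/mol. The class's rule on this step: -11.4 kcal/mol less 1.8 kcal/mol gives -13.2 kcal/mol, which is the computed value to the tenth; the nearer estimate is the class's.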